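`[BH3-:9][NH3+:3].C/[N:5]=[CH:8]/CC(F)F`

To make: H3-N5 and H9-C8; to break: H3-N3 and B9-H9, all in `[BH3-:9][NH3+:3].C/[N:5]=[CH:8]/CC(F)F>>[BH2:9][NH2:3].C[NH:5][CH2:8]CC(F)F`. As drawn, from left to right, this step is a transfer of two hydrogens from an amine borane to an imine. On the left, the amine borane `[BH3-:9][NH3+:3]` has B9 bonded to N3, with three hydrogens on each atom, H9 among those on B9 and H3 among those on N3; B9 bears the formal minus charge and N3 the formal plus. The imine `C/[N:5]=[CH:8]/CC(F)F` has a double bond C8-N5, with a methyl group on N5, and on C8 one hydrogen and a methylene group leading to a carbon with two fluorines and one hydrogen. C8-N5 drops to a single bond. On the right, B9 and N3 in `[BH2:9][NH2:3]` carry two hydrogens each, and neither has a formal charge. The other product, `C[NH:5][CH2:8]CC(F)F`, is a secondary amine: N5 holds the former H3, the methyl group and C8, and C8 holds the former H9, its original hydrogen and the methylene group. A reaction energy is the difference between the separate, relaxed molecules of the two sides; electronic energies in the gas phase are used throughout; one set of geometries, optimised at B3LYP-D3(BJ)/def2-SVP, serves both levels. The reaction energy of this step is -28.8 kcal/mol at B3LYP-D3(BJ)/def2-SVP, -28.0 kcal/mol at B3LYP-D3(BJ)/def2-TZVP: a shift of +0.8 kcal/mol. In this class, with 127 steps counted, the same change of level shifts the reaction energy by +1.1 kcal/mol in the median, by +0.5 kcal/mol to +1.8 kcal/mol in eight of ten; this step, one of those counted, lies inside that span. As to a further step of the class, the estimate of the reaction energy at B3LYP-D3(BJ)/def2-TZVP is the value at B3LYP-D3(BJ)/def2-SVP plus 1.1 kcal/mol, allowing 0.7 kcal/mol, as far as that span reaches from the median; it is the shift's spread that the margin measures: how near either level comes to the true value is another matter. Worked on this step, -28.8 kcal/mol plus 1.1 kcal/mol makes -27.7 kcal/mol, where B3LYP-D3(BJ)/def2-TZVP gives -28.0 kcal/mol, a gap of 0.3 kcal/mol, inside the margin.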